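`CC[C@@:9]1(c2cc(F)cc(F)c2)[CH2:6][C:1](=O)[O:3]1>>CC[C:9](c1cc(F)cc(F)c1)=[O:3].O=[C:1]=[CH2:6]`

`CC[C@:9]1(CC#N)[CH2:6][C:1](=O)[O:3]1>>CC[C:9](CC#N)=[O:3].O=[C:1]=[CH2:6]`

The pair shown is made of two reactions of a single class: from left to right as drawn, a [2+2] cycloreversion of a beta-lactone to a ketene and a carbonyl compound each time.

The 3,5-difluorophenyl member and the cyanomethyl member each start from a single molecule with a four-membered beta-lactone ring, and each end in two separate molecules, one of which is the same ketene. The ring atoms are C9, C6, C1 and O3, in that sequence, with a carbonyl oxygen on C1 outside the ring and an ethyl group on C9. On the right-hand side, C6 and C1 belong to the ketene, while C9 and O3 belong to a ketone. Two ring bonds are gone there: C6-C9 breaks and O3-C1 breaks. In their place, C6-C1 rises to a double bond and C9-O3 rises to a double bond.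

The one group that is changed is the group on C9. In the 3,5-difluorophenyl member it is a benzene ring joined to C9 through one ring carbon, with fluorine on both positions meta to that carbon. In the cyanomethyl member it is a methylene joined to C9, and that methylene bears the cyano group. On each side of each reaction the group sits directly on C9, an atom whose bonds change: a ring atom on the left-hand side, the carbonyl carbon of the ketone on the right-hand side. The fluorine atoms and the cyano group stand further off, within the group. The ketene holds no part of it.

Right-hand side less left-hand side, taken between the separate, relaxed molecules of the two sides: that is either member's reaction energy; the same structures, those optimised at B3LYP-D3(BJ)/def2-SVP, are used at both levels; the reaction energies compared are electronic ones, for the gas phase; a difference of 1.0 kcal/mol or less is too close to call; above that, the lower reaction energy is the more negative or less positive one.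

At B3LYP-D3(BJ)/def2-SVP, 26.3 kcal/mol is computed as the reaction energy of the 3,5-difluorophenyl member, 28.8 kcal/mol as that of the cyanomethyl member: a difference of 2.5 kcal/mol, and the 3,5-difluorophenyl member lies lower.

Taken at B3LYP-D3(BJ)/def2-TZVP, the reaction energy is 20.7 kcal/mol in the 3,5-difluorophenyl member's case and 22.9 kcal/mol in the cyanomethyl member's, so that the 3,5-difluorophenyl member lies 2.2 kcal/mol lower.

Run the cyanomethyl member's reaction forwards and the 3,5-difluorophenyl member's backwards, on paper: the energy of that exchange is the cyanomethyl member's reaction energy less the 3,5-difluorophenyl member's.

On going from B3LYP-D3(BJ)/def2-SVP to B3LYP-D3(BJ)/def2-TZVP the reaction energy of the 3,5-difluorophenyl member shifts by -5.6 kcal/mol, the one of the cyanomethyl member by -5.9 kcal/mol: the difference goes from +2.5 kcal/mol to +2.2 kcal/mol, a change of 0.3 kcal/mol.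

For 170 pairs from 138 reactions of the class, one reaction energy shifts by 5.8 kcal/mol and a pair's difference by 0.3 kcal/mol (median sizes); in eight pairs out of ten the difference changes by 0.8 kcal/mol at most; for the 136 pairs that can be ranked at B3LYP-D3(BJ)/def2-SVP, the ranking at B3LYP-D3(BJ)/def2-TZVP is the same in 131, reversed in none and too close to call in 5; this pair is part of that count.

If a further pair from the class is to be judged, the difference at B3LYP-D3(BJ)/def2-SVP is kept as the estimate at B3LYP-D3(BJ)/def2-TZVP, with 0.8 kcal/mol either way covering eight cases out of ten; the lower member stays the lower in 131 of 136 pairs that can be ranked; one reaction energy alone shifts by 5.8 kcal/mol in the median, at least double the 0.3 kcal/mol of a difference; the 0.8 kcal/mol reflects how the differences scatter, not how accurate either level is.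

This pair: a change of 0.3 kcal/mol in the difference, within the 0.8 kcal/mol that covers eight pairs in ten; the ranking is the same both times: the 3,5-difluorophenyl member lies lower at B3LYP-D3(BJ)/def2-SVP and at B3LYP-D3(BJ)/def2-TZVP.

How often such an estimate holds was counted on some computed cases of the class; for further cases it may hold less often.

On the same geometries the more reliable ωB97M-V/def2-TZVP gives reaction energies of +27.8 kcal/mol for the 3,5-difluorophenyl member and +29.5 kcal/mol for the cyanomethyl member.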